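In `COC(=O)[C:4]1=[CH:9][C@H:3]2C[C@](C)(C=O)[C@@H:8]1[O:2][C:5]2=O>>COC(=O)[C:4]1=[CH:8][C@@](C)(C=O)C[CH:3]=[CH:9]1.O=[C:5]=[O:2]` the bonds that have to be made and broken centre on two breaks, C3-C5 and C8-O2, and these two breaks are the only bonds drawn as lost; no bond forms between atoms that were apart. The reactant contains a six-membered ring of carbon atoms. In that ring C4 and C9 are joined by a double bond, C4 carries a methyl ester group, and C9 carries one hydrogen. C3 and C8 stand on either side of this double bond, C3 bonded to C9 and C8 bonded to C4, and each carries one hydrogen. A lactone link of two atoms spans them: C3 is bonded to the carbonyl carbon C5, and C5 is bonded through O2 to C8. The rest of the ring is a methylene group next to C3 and a quaternary carbon next to C8, and that quaternary carbon bears a methyl group and a formyl group. In the ring that remains, C3-C9 rises to a double bond, C4-C8 rises to a double bond, and C9-C4 drops to a single bond. C3 now has only its ring neighbours and its hydrogen, as does C8. O2-C5 rises to a double bond, and C5 departs with its two oxygen atoms as carbon dioxide.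

As drawn, this reaction is a retro-Diels-Alder loss of carbon dioxide from the bicyclic adduct of a 2-pyrone and an alkene; a card (the numbers of one class's reactions, counted together) of that class is counted over 30 such reactions that we have computed ourselves; all of them start from the adduct of 2-pyrone or methyl 2-pyrone-5-carboxylate and a 1,1-disubstituted alkene. Energies are electronic energies at ωB97M-V/def2-TZVP//B3LYP-D3(BJ)/def2-SVP in the gas phase; a barrier counts from the minimum at the reactant end of the path. Half of the card's barriers lie under 38.0 kcal/mol, half over it; the middle eight tenths reach from 35.9 kcal/mol to 39.7 kcal/mol. With each member left out in turn, the median of the others misses its barrier by 1.2 kcal/mol on the mean and comes within two kcal/mol for 80% of them. The other members' median gives this reaction 37.9 kcal/mol. For this reaction the calculation gives a barrier of 38.9 kcal/mol. Against the card's middle eight tenths this barrier lies inside the span. The estimate is 1.0 kcal/mol too low; this miss is about as large as the card's mean error, 1.2 kcal/mol. At the saddle point, for C3-C5 the card's middle eight tenths run from 1.77 Å to 1.84 Å, the card's estimate is 1.81 Å, the calculated length 1.82 Å; for C8-O2 the card's middle eight tenths run from 2.11 Å to 2.23 Å, the card's estimate is 2.16 Å, the calculated length 2.14 Å.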